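The bonds to make and break can be read off the labelled drawing: `CC[C:9]#[N+:8][CH2-:1].CCC/[CH:6]=[CH:3]\C>>CCC[C@H:6]1[C:9](CC)=[N:8][CH2:1][C@H:3]1C`. The step drawn here, read from left to right, is a 1,3-dipolar cycloaddition of a nitrile ylide to an alkene. Two bonds form, C9-C6 and C1-C3, both between carbons, and C6-C3 drops to a single bond. The ylide, `[CH2-:1][N+:8]#[C:9]CC`, is a three-atom chain running from C1 through N8 to C9. C1 is a methylene end with two hydrogens and carries the formal negative charge. N8 carries the formal positive charge, and C9 bears an ethyl group. The alkene, `C/[CH:3]=[CH:6]\CCC`, is a cis alkene with six carbons in all. C3 holds one hydrogen and a methyl group, and C6 holds one hydrogen and a propyl group. The product, `CCC[C@H:6]1[C:9](CC)=[N:8][CH2:1][C@H:3]1C`, is a five-membered ring made up of C1, N8, C9, C6 and C3, and it carries no formal charges. The carbon-nitrogen triple bond of the ylide appears in that ring as a double bond. C3 and C6 are stereocentres in the product as drawn. The barriers told here are electronic energies, all at B3LYP-D3(BJ)/def2-SVP; nothing was optimised in a solvent model: the gas-phase geometries are kept, and the energy in such a model is computed on them as they are; as its zero a barrier has the separated molecules. This step's barrier stands at 5.8 kcal/mol in the gas phase and at 7.7 kcal/mol in a conductor-like polarizable continuum model of acetonitrile; the shift with the change of medium is +1.9 kcal/mol. With 166 steps of this class counted, the median shift of the barrier is +1.8 kcal/mol; eight of ten lie between +0.8 kcal/mol and +2.7 kcal/mol; this step, itself counted, lies within that span. Where a further step of this class comes in, add 1.8 kcal/mol to the value in the gas phase, and the result estimates that step's barrier in the conductor-like model of acetonitrile, plus or minus 1.0 kcal/mol, the farthest that the span runs from its median; the margin tells how well the one medium's barrier can stand in for the other's, nothing on the continuum model's accuracy; the margin of this class is larger than half of its median shift (1.0 kcal/mol against 1.8 kcal/mol): in eight of ten counted steps the barrier shifts the same way, by +0.8 kcal/mol at one end and +2.7 kcal/mol at the other. Taking this step as the case, 5.8 kcal/mol plus 1.8 kcal/mol is 7.6 kcal/mol; in the conductor-like model of acetonitrile the calculation finds 7.7 kcal/mol; the gap, 0.1 kcal/mol, lies inside the margin; without the 1.8 kcal/mol of the rule the gap is 1.9 kcal/mol.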